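The forecaster thought of a chain of three nitrogens on seeing `CC(=O)[N-:5]/[N+:3](C)=[N:2]/C.CC(=O)O[CH:4]=[CH2:7]>>CC(=O)O[C@H:4]1[N:2](C)[N:3](C)[N:5](C(C)=O)[CH2:7]1`.

The step drawn here, read from left to right, is a 1,3-dipolar cycloaddition of an azimine to an alkene.

Partner A is `C/[N:2]=[N+:3](\C)[N-:5]C(C)=O`, which bears N2, N3 and N5, and partner B is `[CH2:7]=[CH:4]OC(C)=O`, which bears C4 and C7.

What can be read off the drawing? N2 and N3 each carry a methyl group, and N5 carries an acetyl group. C4 bears the acetoxy group, and C7 is the methylene end of the double bond. N2-C4 and N5-C7 form, N2-N3 drops to a single bond, and C4-C7 drops to a single bond. The product holds a five-membered ring of three nitrogens and two carbons.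

Which end of the dipole should do the attacking? The forecaster reasoned that N5 would remain the nucleophilic terminus despite its acyl group. It reasoned that N5 would attack C7 at the terminal methylene. It mistakenly inferred that positive character should then gather at C4 and that the acetoxy oxygen should donate into it, though attack by a nucleophile at C7 would build negative character at C4.

How should the two forming bonds look at the saddle point? The forecaster concluded that N5-C7 should run ahead of N2-C4. It expected N5-C7 to be the shorter bond at the saddle point, with N2-C4 still stretched.

Where should the saddle point lie, and how high? The forecaster judged partner A to be a moderately reactive dipole. The forecaster judged partner B to be only a weakly activated alkene. The forecaster reasoned that ring closure from the complex should still cost entropy. The acyl group should blunt the nucleophilicity of partner A somewhat, and that loss should offset the supposed oxygen assistance at C4. The forecaster inferred a value for the barrier above the complex from these points. The forecaster concluded that the saddle point should be central.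

What kind of path does the calculation find? The path has a single stage, and the saddle point on it has a single imaginary frequency of 397i cm-1. Of the stretching of the two forming bonds in the imaginary mode, N2-C4 makes up 46%.

How long are the forming bonds at that point? The optimised structure has N2-C4 at 2.05 Å at the transition state, and the forecast of 2.35 Å for N2-C4 came out 0.30 Å too long. The other forming bond shows N5-C7 at 2.11 Å, and the forecast of 2.10 Å for N5-C7 came out 0.01 Å too short, which counts as a hit. The guess that N5-C7 would be the shorter forming bond did not hold. The finished ring has N2-C4 at 1.43 Å at the product end of the path and N5-C7 at 1.47 Å.

Next comes the bonding itself. The charges are IAO charges and the bond orders are of Wiberg's kind, in the IAO basis, at B3LYP-D3(BJ)/def2-SVP. The saddle point carries a bond order of 0.43 for N2-C4 at the transition state and a bond order of 0.39 for N5-C7. The dipole and the alkene keep a bond order of 1.28 for N2-N3 and a bond order of 1.43 for C4-C7. The two forming bonds have made 40% of their change in bond order on average, with a synchronicity of 0.99 at the transition state. At the transition state, N2-C4 and N5-C7 are about equally far along, and along the path N2-C4 and N5-C7 change together. The blind forecast that the transition state would be central holds: the saddle point is central.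

How much charge passes between the partners on the way there? Partner B has given up 0.04 e of charge at the transition state, and partner A has taken up 0.04 e of charge at the transition state. The orbitals of the separate molecules come next. Partner A has the HOMO of partner A at -6.1 eV at B3LYP-D3(BJ)/def2-SVP and the LUMO of partner A at -1.8 eV at B3LYP-D3(BJ)/def2-SVP. Partner B has the HOMO of partner B at -7.0 eV at B3LYP-D3(BJ)/def2-SVP and the LUMO of partner B at -0.5 eV at B3LYP-D3(BJ)/def2-SVP. Between the two, the gap from the HOMO of partner A to the LUMO of partner B at B3LYP-D3(BJ)/def2-SVP, 5.6 eV, is larger than the gap from the HOMO of partner B to the LUMO of partner A at B3LYP-D3(BJ)/def2-SVP, 5.2 eV.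

What does the step cost? Unless something else is named, an energy here is a free energy (harmonic, 1 atm) at ωB97M-V/def2-TZVP on geometries from B3LYP-D3(BJ)/def2-SVP in the gas phase, and a barrier is counted from the complex of the two partners. The path as a whole carries a -25.8 kcal/mol reaction energy in free energy (harmonic, 1 atm) between the minima at the two ends of the path at ωB97M-V/def2-TZVP//B3LYP-D3(BJ)/def2-SVP in the gas phase. The climb can be split by partner: the 13.2 kcal/mol of electronic energy to distort partner A, the 13.1 kcal/mol of electronic energy to distort partner B and the electronic interaction energy of -22.9 kcal/mol between them add up to the barrier of 3.4 kcal/mol in electronic energy above the separated molecules at B3LYP-D3(BJ)/def2-SVP in the gas phase. The step itself has to clear a 24.0 kcal/mol barrier in free energy (harmonic, 1 atm) above the complex of the two partners at ωB97M-V/def2-TZVP//B3LYP-D3(BJ)/def2-SVP in the gas phase, and the blind forecast of 22.0 kcal/mol for the barrier in free energy (harmonic, 1 atm) above the complex of the two partners at ωB97M-V/def2-TZVP//B3LYP-D3(BJ)/def2-SVP in the gas phase came out 2.0 kcal/mol too low, which counts as a hit.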